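Picture what the forecaster had in hand: the drawn structures, the list of changing bonds, and the questions asked. No number of the calculation was visible. You can read the same drawing yourself. The reactant is `O=[C:8](O)[O:4][C:9](=O)[O:7]O`, and the products are `O=[C:9]=[O:4]` and `O=[C:8](O)[O:7]O`. In the reactant O4 bridges C8 and C9, and O7 sits on C9. In the products O7 sits on C8, and O4 remains with C9. So C8-O7 forms, while C8-O4 breaks and C9-O7 breaks. The reacting atoms C8, O4, C9 and O7 form a ring of four atoms at the transition state.

How high should the barrier be? The forecaster reasoned that a ring this small would be costly, because the angle at C9 would have to close while C9 would want to open toward linearity. It reasoned that no hydrogen transfer could ease the charge separation. The forecaster thought O7 a weak nucleophile and C8 only a moderate electrophile, so a high barrier was expected. The release of the small product should, the forecaster argued, bring the barrier down somewhat.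

What about the lengths? The forecaster pictured the acyl carbon lying between its two oxygen partners in an acylium-like manner, so the new bond to O7 should be long at the saddle point. The bond from C9 to O7 was expected to be stretched only moderately, because the forecaster thought it would have to keep O7 near C8 within the ring. The forecaster judged that partly stretched breaking bonds and a partly made forming bond would make the transition state central.

The energies are electronic energies at B3LYP-D3/TZVP in the gas phase, each side as the set optimised it, each molecule on its own: the energies and the saddle point come from the RGD1 data set, which assigned the saddle point to this reaction with a trained classifier and reports no path followed from it at a DFT level. Ours are the bond orders (Wiberg, IAO basis) and the IAO charges, at B3LYP-D3(BJ)/def2-SVP on the set's geometries.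

Look at the geometry of the saddle point, bond by bond. The optimised structure has C8-O7 measuring 1.71 Å at the transition state. On that new bond, the forecast of 1.90 Å for C8-O7 was 0.19 Å too long. The bridging bond comes next, with C8-O4 measuring 1.76 Å. The third side of the ring shows C9-O7 measuring 1.66 Å. The forecast of 1.55 Å for C9-O7 was 0.11 Å too short, which counts as a hit.

How far has each bond come? The bond orders speak to that: C8-O7 has made 46% of its change in bond order, and C8-O4 has made 57% of its change in bond order. For the third bond, C9-O7 has made 49% of its change in bond order. Averaged over them, the three forming and breaking bonds have made 51% of their change in bond order on average. As to the place of the saddle point between the two sides, the blind forecast that the transition state would be central holds: the transition state is central.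

Now the energies. The calculation finds a reaction energy of -18.2 kcal/mol. For the way back you have a reverse barrier of 56.5 kcal/mol above the separate products. And how high is the forward climb? It comes out as a barrier of 38.3 kcal/mol above the reactant. For this height, the blind forecast of 41.0 kcal/mol for the barrier was 2.7 kcal/mol too high.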